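How high is the barrier of this step, where a methyl group on nitrogen ends up on carbon, and what can it tell me about a further step of its kind?

Let us take it patiently, beginning with the groups on and next to the reacting atoms in the drawing: `C/C(=[C-:8]\N)[N+:2](C)(C)[CH3:4]>>C/C(=[C:8](\N)[CH3:4])[N:2](C)C`. The steps classed with this one are steps that start from one molecule, taken from a public data set and computed anew; they share one pattern of bonds with it: a carbon-carbon bond forms and a carbon-nitrogen bond breaks. Membership goes by the changing bonds and by which of them share an atom, not by what else the molecule bears; the largest member has 10 non-hydrogen atoms.

The reactant is a single molecule with no net charge, yet it is drawn with two formal charges of opposite sign. Look at C8, the carbon that receives the new bond. It bears the formal negative charge and an amino group, carries no hydrogen, and is doubly bonded to an unlabelled carbon. That unlabelled carbon bears a methyl group and is also the atom joined to N2, so it stands between the two charged atoms. N2 bears the formal positive charge and three methyl groups. One of those methyl groups is C4, the reacting carbon, with its three hydrogens. Counting along the chain from C4 through N2 and the unlabelled carbon, C8 lies three bonds away from C4.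

One bond forms and one breaks in this step. C4-N2 breaks and C4-C8 forms. In the product, C8 bears the methyl group of C4 beside its amino group, N2 is an uncharged dimethylamino nitrogen, and the drawing has no formal charges.

The two barriers told here count from the minimum at the reactant end of the path; in this class one molecule passes through the saddle point; all at B3LYP-D3(BJ)/def2-SVP, geometries and harmonic frequencies too, as an ideal gas at 298.15 K and 1 atm. A Gibbs free energy of activation adds to the electronic barrier the changes in zero-point energy, thermal enthalpy and, times minus the temperature, entropy. This step's barrier goes from 30.8 kcal/mol in electronic energy to 27.1 kcal/mol in free energy: by -3.7 kcal/mol. -1.1 kcal/mol is the entropy term by itself: translation and nearly all rotation of the single molecule carry through to the saddle point unchanged. 135 steps counted for the class: a median correction of -1.6 kcal/mol, four in five between -3.1 kcal/mol and -0.2 kcal/mol; this step's correction lies under that range. With only the electronic barrier of a further step in hand: take off 1.6 kcal/mol, keep 1.5 kcal/mol as margin; at least four of five counted steps lay inside. For this step the median correction gives 29.2 kcal/mol, the computed barrier 27.1 kcal/mol: a gap of 2.1 kcal/mol, outside the margin.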